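Start from the drawing: `[CH:3]#[C:4]C1CC[C@@]2([C@@H](CCC2=C)C(C)C)CC=1.c1cc(ccc1OC)[N:9]=[N+:6]=[N-:8]>>[cH:3]1[n:9](-c2ccc(cc2)OC)[n:6][n:8][c:4]1C1=CC[C@@]2(CC1)[C@@H](CCC2=C)C(C)C`. Left side, the substrate: a terminal alkyne, with C3 carrying the hydrogen and C4 attached to an alkene carbon of a cyclohexene ring. That six-membered ring shares its spiro carbon with a five-membered ring bearing an exocyclic methylene and an isopropyl group. Second molecule, the anisyl azide: a para-methoxyphenyl ring on N9, then the chain N9, N6, N8. Right side: C3-N9 and C4-N8 are new bonds, and the aryl group stays on N9. The product carries a five-membered triazole ring.

The drawing shows a cycloaddition of an azide to a terminal alkyne that gives the 1,4-triazole.

What does somebody with only the drawing make of this? The forecaster saw the drawings, the bonds that change, the method and what was asked, but no number. The forecaster reasoned that both new bonds would develop in one step, not perfectly evenly. The forecaster reasoned that the azide would have to bend away from linearity and that the alkyne would have to bend at both carbons before bonding was repaid. The forecaster thought that this distortion would be the main cost. Conjugation with the cyclohexene ring should stabilise developing charge at C4, and it should take something off the barrier. The forecaster judged that the methoxy group would have no great net effect. The forecaster assumed that the spirocyclic part and the isopropyl group would be too remote to play a role. The forecaster expected C4-N8 to be the more advanced forming bond despite the substituent on C4, since N8 would be unencumbered and readily bent. The forecaster reasoned that C3-N9 would be the less developed bond, since aryl conjugation on N9 would resist early pyramidal change. The forecaster concluded with one figure for the barrier and one length for each forming bond.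

Now the calculation. OrbMol v2 (a neural network potential) gave energies and structures. The potential aims to copy ωB97M-V/def2-TZVPD. A small network taught on related steps at the potential's target DFT level corrected geometries and energies alike. Convention for these notes: the scale is gas-phase electronic energy, from the two partners' complex.

How high is the step? The computation returns a 25.7 kcal/mol barrier. The blind forecast of 21.0 kcal/mol for the barrier ended up 4.7 kcal/mol too low. For the step as a whole there is a -66.4 kcal/mol reaction energy, from one end of the path to the other. The new ring in the product has C3-N9 measuring 1.35 Å in the path's last minimum and C4-N8 measuring 1.36 Å at the path's end. Only one starting conformer and arrangement of the partners was followed.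

How far have the bonds changed at the transition state? A note on terms: Wiberg bond orders and charges were computed with GFN2-xTB. The two forming bonds show C3-N9 with a bond order of 0.26 in the transition structure and C4-N8 with a bond order of 0.24. The alkyne unit carries C3-C4 with a bond order of 2.53. The azide chain carries N9-N6 with a bond order of 1.43 and N6-N8 with a bond order of 2.09. As for the two molecules, the substrate has given up electron density at the transition state, and the anisyl azide has taken up electron density at the transition state.

Last come the distances in the optimised saddle point. The bond to the aryl-bearing nitrogen has C3-N9 at 2.10 Å at the saddle. The forecast of 2.20 Å for C3-N9 proved 0.10 Å too long. The bond to the end nitrogen has C4-N8 measuring 2.19 Å at the saddle point. The forecast of 2.07 Å for C4-N8 turned out 0.12 Å too short.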